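As drawn, `c1cc([C:8]2=[CH:2][CH2:10][CH:3]=[CH:5][CH2:4]2)ccn1>>c1cc(-[c:8]2[cH:4][cH:5][cH:3][cH:10][cH:2]2)ccn1.[H][H]` places a pyridine ring on C8, joined through the ring carbon opposite its nitrogen, and C8 stands directly beside the reacting carbon C4; the other reacting carbon, C10, has C2 and C3 as neighbours, and each of these bears one hydrogen. As drawn, from left to right, this step is a loss of dihydrogen from a cyclohexa-1,4-diene to an arene.

The reactant `[CH:3]1=[CH:5][CH2:4][C:8](c2ccncc2)=[CH:2][CH2:10]1` holds a six-membered carbon ring with two drawn double bonds, C2-C8 and C5-C3. Its two saturated ring carbons, C4 and C10, are each a methylene group, and two ring atoms lie between them along either path around the ring: C8 and C2 on one side, C5 and C3 on the other. C4 carries H4 and C10 carries H10, and each of these carbons also carries a further hydrogen that stays in place. Of the ring atoms, C8 alone bears a group other than hydrogen; C2, C3 and C5 bear one hydrogen each. The pyridine ring has no bond among those that change.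

Two bonds break, H4-C4 and C10-H10, and one forms, H4-H10, between hydrogens drawn on different ring carbons. The four ring bonds C4-C5, C4-C8, C3-C10 and C10-C2, single as drawn in the reactant, gain double-bond character, while C5-C3 and C2-C8 drop in order. The product `[cH:3]1[cH:5][cH:4][c:8](-c2ccncc2)[cH:2][cH:10]1` has a benzene ring where the diene ring stood, with C4 and C10 now bearing one hydrogen each and C8 bonded to the pyridine ring; the other product is dihydrogen, `[H][H]`.

Counted from the reactant at its lowest located minimum; in this class one molecule passes through the saddle point; all at B3LYP-D3(BJ)/def2-SVP in the gas phase, the geometries and harmonic frequencies too. Zero-point energy is what a molecule's vibrations keep at absolute zero; a barrier takes in its change from starting point to saddle point. In electronic energy 46.2 kcal/mol, with zero-point energy 41.6 kcal/mol: this reaction's correction comes to -4.6 kcal/mol. Four in five of 74 counted reactions of the class show a correction from -5.0 kcal/mol to -4.4 kcal/mol, median -4.6 kcal/mol. What to try on a further reaction of the class: take off 4.6 kcal/mol, allow a margin of 0.4 kcal/mol; at least four cases in five stayed inside that. Here: 46.2 kcal/mol less 4.6 kcal/mol leaves 41.6 kcal/mol, against 41.6 kcal/mol computed: 0.0 kcal/mol apart, inside the margin.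

How often such an estimate holds was counted on some computed cases of the class; for further cases it may hold less often.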